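On the carbon side of `C=[C:8](C)[CH3:3].O[OH:5]>>C=[C:8](C)[O:5]O.[CH4:3]`, C8 carries a methylene end through its double bond, one methyl group that plays no part, and the methyl carbon C3. On the other molecule, O5 carries H5 and the second oxygen. Partner A is `O[OH:5]`, which bears O5 and H5, and partner B is `C=[C:8](C)[CH3:3]`, which bears C3 and C8. Reading across the arrow: C3-H5 forms, C8-O5 forms, O5-H5 breaks and C3-C8 breaks. The double bond at C8 stands on both sides of the drawing, and the products are `C=[C:8](C)[O:5]O` and `[CH4:3]`. C3, C8, O5 and H5 make up the ring of four atoms at the transition state. For these notes, by bond order is meant the Wiberg bond order in the IAO basis, by charge the IAO charge, at B3LYP-D3(BJ)/def2-SVP.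

What should this cost, going by the drawing alone? The forecaster reasoned that a methyl carbon would make a poor bridging atom. It reasoned that C3 would have to hold partial bonds to C8 and H5 at once. It expected a four-membered transition state poorly aligned for overlap. The forecaster judged that O5 would help little against the cost of breaking C3-C8 in a cyclic fashion. It concluded that the step would be intrinsically very costly. The forecaster reasoned that C3 would have to be nearly detached before the new bonds became effective. It expected C3-C8 to be very long at the transition state and C8-O5 to be still short of formed. It concluded that C3-C8 would have lost more of its bond order than C8-O5 had gained, so that the breaking bond would be further along.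

Now the saddle point itself. The optimised structure has C3-H5 at 1.29 Å and C8-O5 at 1.98 Å and O5-H5 at 1.39 Å and C3-C8 at 2.07 Å at the transition state. Take the breaking carbon-carbon bond: the forecast of 2.15 Å for C3-C8 was 0.08 Å too long, which counts as a hit. The forecast of 1.95 Å for C8-O5 was 0.03 Å too short, which counts as a hit. For scale, the breaking bonds start from C3-C8 at 1.51 Å at the reactant end of the path and O5-H5 at 0.97 Å. The new bonds finish as C3-H5 at 1.10 Å at the product end of the path and C8-O5 at 1.37 Å.

How far has each bond come? At the C8 end of the ring, C3-C8 stands at 64% of its change in bond order at the transition state, and C8-O5 stands at 34% of its change in bond order. The blind forecast that C3-C8 would be further along than C8-O5 at the transition state holds: C3-C8 is further along than C8-O5 at the transition state. For the pair at H5, O5-H5 stands at 74% of its change in bond order at the transition state, and C3-H5 stands at 43% of its change in bond order. Where on the path does that put the saddle point? The four forming and breaking bonds have made 54% of their change in bond order on average, and this is a central transition state. Does the path stop anywhere on the way? Along the path the bonds change in one stage.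

Which partner gives electrons? Partner B has given up 0.12 e of charge at the transition state, and partner A has taken up 0.12 e of charge at the transition state.

How high is the climb? Barriers are counted from the separated molecules; unless something else is named they are given in electronic energy, in the gas phase, at M06-2X/def2-TZVP//B3LYP-D3(BJ)/def2-SVP. The calculation puts the step at a barrier of 95.8 kcal/mol in electronic energy above the separated molecules at M06-2X/def2-TZVP//B3LYP-D3(BJ)/def2-SVP in the gas phase. The blind forecast of 78.0 kcal/mol for the barrier in electronic energy above the separated molecules at M06-2X/def2-TZVP//B3LYP-D3(BJ)/def2-SVP in the gas phase was 17.8 kcal/mol too low.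

What does it take to bend each partner into shape? The 42.6 kcal/mol of electronic energy to distort partner A, the 58.3 kcal/mol of electronic energy to distort partner B and the electronic interaction energy of -13.1 kcal/mol between them add up to the barrier of 87.8 kcal/mol in electronic energy above the separated molecules at B3LYP-D3(BJ)/def2-SVP in the gas phase. The electronic distortion energy of partner B at B3LYP-D3(BJ)/def2-SVP in the gas phase, 58.3 kcal/mol, is larger than that of partner A, 42.6 kcal/mol.

Where does the step end? Across the whole exchange, the two sides differ by a -2.9 kcal/mol reaction energy in electronic energy between the separate, relaxed molecules of the two sides at M06-2X/def2-TZVP//B3LYP-D3(BJ)/def2-SVP in the gas phase.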